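`C[c:7]1[n:2][n:10][cH:9][n:1][n:8]1.C[C:11](C(F)(F)F)=[CH2:6]>>C[C@@:7]12[N:2]=[N:10][C@@H:9]([N:1]=[N:8]1)[C@:11](C)(C(F)(F)F)[CH2:6]2`

`C[c:7]1[n:2][n:10][cH:9][n:1][n:8]1.C[C:11](C)=[CH2:6]>>C[C@:7]12[N:2]=[N:10][C@H:9]([N:1]=[N:8]1)[C:11](C)(C)[CH2:6]2`

Each of the two reactions drawn here, read from left to right, is a Diels-Alder reaction of an azine with an alkene or allene.

The single change between the two structures is one group on C11 of the alkene: a trifluoromethyl group in the trifluoromethyl member, a methyl group in the methyl member. In each member C11 also carries a methyl group and is double-bonded to C6, a methylene end. The azine is the same in both reactions: a six-membered ring of four nitrogen atoms and two carbon atoms, running C7, N2, N10, C9, N1, N8, with a methyl group on C7 and a hydrogen on C9. In each reaction two bonds form, C7-C6 and C9-C11, and each joins a ring carbon of the azine to a carbon of the alkene. C6-C11 drops to a single bond. N8-N1 and N2-N10 rise to double bonds, while C7-N8, C7-N2, N1-C9 and N10-C9 drop to single bonds. The changed group sits directly on C11, an atom that gains a bond. Each product is bicyclic: C7 and C9 are the bridgeheads, linked by three two-atom bridges, N2-N10, N8-N1 and C6-C11. In each product C11 has four carbon neighbours.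

Electronic energy and the gas phase hold for every barrier here; a barrier means, for both members, the height above the separated molecules; which barrier is the lower is said only for gaps over 1.0 kcal/mol; both levels are asked on one set of geometries, optimised at B3LYP-D3(BJ)/def2-SVP. At B3LYP-D3(BJ)/def2-SVP one finds a barrier of 12.0 kcal/mol for the trifluoromethyl member and of 9.8 kcal/mol for the methyl member; the gap is 2.2 kcal/mol, and the lower barrier is the methyl member's. At ωB97M-V/def2-TZVP the calculation gives 16.4 kcal/mol for the trifluoromethyl member and 14.0 kcal/mol for the methyl member; between the two lies a gap of 2.4 kcal/mol, the methyl member being the lower. With the change of level the trifluoromethyl member's barrier moves by +4.4 kcal/mol and the methyl member's by +4.2 kcal/mol; the gap, the methyl member's barrier less the trifluoromethyl member's, goes from -2.2 kcal/mol to -2.4 kcal/mol: a move of 0.2 kcal/mol. Over 406 counted pairs, made of 314 reactions of this class, a single barrier moves by a median of 4.0 kcal/mol, the gap of a pair by a median of 0.6 kcal/mol, signs left aside; eight of ten gaps keep within 1.5 kcal/mol; the order that is called at B3LYP-D3(BJ)/def2-SVP, in 254 pairs, stands at ωB97M-V/def2-TZVP in 202, is turned round in 7 and is too close to call in 45; the count holds this pair too. When a further pair of the class is taken up, carry the gap over from B3LYP-D3(BJ)/def2-SVP to ωB97M-V/def2-TZVP unchanged and allow 1.5 kcal/mol, which covers eight cases of ten; a barrier by itself moves by 4.0 kcal/mol in the median, at least twice as far as a gap (0.6 kcal/mol); these numbers are on the change of level alone, not on how true either level is. With 0.2 kcal/mol, the move of this pair's gap lies within the 1.5 kcal/mol that eight of ten keep; the methyl member has the lower barrier at B3LYP-D3(BJ)/def2-SVP and at ωB97M-V/def2-TZVP alike: the order holds.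

How often such an estimate holds was counted on some computed cases of the class; for further cases it may hold less often.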